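A forecaster saw the structures of one step and which bonds change in it, and saw no number of any calculation: `[CH2:3]=[C:9]([O:8][CH2:7][CH:6]=[CH2:2])/C(=N\c1cc(ccc1)C)NNc1ccccc1C>>[C:9](=[O:8])([CH2:3][CH2:2][CH:6]=[CH2:7])/C(=N\c1cc(C)ccc1)NNc1ccccc1C`. In kind, the step is the Claisen rearrangement of an allyl enol ether. C9 carries O8, the methylene carbon C3 and a carbon bonded to two nitrogens. O8 carries the allyl chain C7, C6, C2, with a double bond between C6 and C2. In the product C2-C3 is a new bond and C7-O8 is lost. C9-C3 turns into a single bond and O8-C9 rises to a double bond. C2-C6 turns into a single bond and C6-C7 becomes double. The aryl groups and the nitrogen chain are drawn alike on both sides. What the drawings do not show is how high the barrier stands or how long the changing bonds are at the saddle point.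

The forecaster reasoned from the unsubstituted parent reaction and expected the barrier here to lie below the parent's. The forecaster argued that a substituent on C9 should accelerate the step. The forecaster pictured a polarised transition state, with negative charge on the oxaallyl part and positive charge on the allyl part. The substituent was thought to stabilise that charge and to weaken the carbon-oxygen bond. For the transition state the forecaster expected a stretched C7-O8 bond. The forecaster expected C2-C3 to be long, and it reasoned that this bond should be looser than in the parent because the substituent would make the transition state more dissociative.

For the energetics, values are gas-phase electronic energy, counted from the minimum on the reactant side. The origin of the structures and energies is a neural network potential named OrbMol v2. The step as a whole comes with a reaction energy of -16.5 kcal/mol, from one end of the path to the other. The calculation assigns the step a 30.6 kcal/mol barrier, and the blind guess of 26.5 kcal/mol for the barrier ended up 4.1 kcal/mol too low. The path was traced from one initial conformer.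

For the bonds, bond orders are Wiberg's, by GFN2-xTB. The two bonds drawn as forming and breaking show a C2-C3 bond order of 0.38 in the transition state and a C7-O8 bond order of 0.45. Within the allyl chain the saddle point has a C6-C7 bond order of 1.39 and a C2-C6 bond order of 1.52. Around C9 the same structure has a C9-C3 bond order of 1.43 and an O8-C9 bond order of 1.39.

Now the geometry. For the breaking bond the optimised structures have C7-O8 measuring 1.43 Å in the path's first minimum and a C7-O8 distance of 1.89 Å at the saddle. The forecast of 1.95 Å for C7-O8 proved 0.06 Å too long. For the forming bond the corresponding values are a C2-C3 distance of 1.54 Å at the path's end and a C2-C3 distance of 2.18 Å at the saddle point. The guess of 2.35 Å for C2-C3 lay 0.17 Å too long. The potential approximates ωB97M-V with def2-TZVPD. The energy of the saddle point was lowered by three tenths of a kcal/mol, a correction fitted to DFT on similar steps.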